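Student: If a paper quotes one barrier for this exchange between propene and the formyl compound, how does that number depend on the level that was used?

Tutor: Start with the bonds. In `C=[CH:5]C.N[N:2](N)[CH:1]=O>>C=[C:5](C)[N:2](N)N.O=[CH2:1]` two bonds form, H5-C1 and C5-N2. Two bonds break, C5-H5 and N2-C1. Read the structures as drawn. In `C=[CH:5]C` the atom C5 is the inner carbon of the double bond; it carries a methyl group and the hydrogen H5. In `N[N:2](N)[CH:1]=O` the nitrogen N2 carries two amino groups and the formyl carbon C1. On the product side N2 sits on C5, which gives `C=[C:5](C)[N:2](N)N`, and the former H5 sits on C1, which gives `O=[CH2:1]`. So the two molecules swap partners: the hydrogen goes to the formyl carbon, and the nitrogen takes its place on the alkene carbon. At the saddle point the reacting atoms C1, N2, C5 and H5 form a ring of four atoms.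

Now to your question. The saddle point and the minima on both sides were optimised once, and every other level is a single point on those structures. Before any energy, the convention: the level is B3LYP-D3(BJ)/def2-SVP in the gas phase and the energies are given in electronic energy, unless something else is named; a barrier is counted from the separated molecules. How high is the barrier at the level that found the structures, and what do the other two levels give? For this exchange, the barrier in electronic energy above the separated molecules in the gas phase, always with the saddle point and the minima on both sides as optimised at B3LYP-D3(BJ)/def2-SVP, comes to 76.0 kcal/mol at B3LYP-D3(BJ)/def2-SVP, 83.6 kcal/mol at B3LYP/def2-SVP and 81.0 kcal/mol at ωB97M-V/def2-TZVP.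

What about the energy between the two sides? At the geometry's own level the exchange has a reaction energy of 20.7 kcal/mol in electronic energy between the separate, relaxed molecules of the two sides at B3LYP-D3(BJ)/def2-SVP in the gas phase. The next level yields a reaction energy of 22.5 kcal/mol in electronic energy between the separate, relaxed molecules of the two sides at B3LYP/def2-SVP//B3LYP-D3(BJ)/def2-SVP in the gas phase. The third one yields a reaction energy of 20.3 kcal/mol in electronic energy between the separate, relaxed molecules of the two sides at ωB97M-V/def2-TZVP//B3LYP-D3(BJ)/def2-SVP in the gas phase.

Which way, and by how much, does each of the other two levels shift the barrier against the geometry's own level? Taking them in the same order, in electronic energy in the gas phase, the change from B3LYP-D3(BJ)/def2-SVP to B3LYP/def2-SVP//B3LYP-D3(BJ)/def2-SVP raises the barrier, counted from the separated molecules, by 7.6 kcal/mol. For the remaining level, in electronic energy in the gas phase, the change from B3LYP-D3(BJ)/def2-SVP to ωB97M-V/def2-TZVP//B3LYP-D3(BJ)/def2-SVP raises the barrier, counted from the separated molecules, by 5.0 kcal/mol.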